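`CC[C@@:4]1(c2cc(F)cc(F)c2)[CH2:8][C:6](=O)[O:1]1`

Notes on a four-membered lactone. C4 carries an ethyl group and a difluorophenyl ring, with both fluorines meta to the point of attachment; its other two neighbours are the methylene carbon C8 and the ring oxygen O1. C6 is the carbonyl carbon, bonded to C8 and O1 and bearing the exocyclic oxygen. The step as drawn: `CC[C@@:4]1(c2cc(F)cc(F)c2)[CH2:8][C:6](=O)[O:1]1>>CC[C:4](c1cc(F)cc(F)c1)=[O:1].O=[C:6]=[CH2:8]`.

Go round the lactone ring: C4, C8, C6, O1, back to C4. Two opposite ring bonds go: C8-C4 breaks and O1-C6 breaks. The other two stay and change their order: C8-C6 rises to a double bond and C4-O1 rises to a double bond. All four bonds of the ring are involved.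

Now atom by atom. C4 starts with four neighbours and ends with three: the ethyl group, the difluorophenyl ring and O1. It is now the carbonyl carbon of an aryl ketone, and the stereocentre drawn at C4 is gone. O1 starts between two carbons and ends as the ketone oxygen on C4. C8 keeps its two hydrogens and ends as the methylene end of ketene, bonded to C6. C6 keeps its exocyclic oxygen and ends as the central carbon of ketene, with two neighbours.

No hydrogen moves, and no bond inside the ethyl group or the difluorophenyl ring changes. No drawn structure bears a formal charge. One neutral molecule gives two neutral ones: the ketone takes C4 and O1 with both substituents, and ketene takes C8, C6 and the exocyclic oxygen.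

How high is the saddle point on the way there?

Energies are electronic, at B3LYP-D3(BJ)/def2-SVP; the barrier is counted from the minimum at the reactant end of the path; each number in a solvent rests on single points at the gas-phase geometries and is set against the gas phase; 0.5 kcal/mol or less counts as about the same. The calculation gives the split a barrier of 49.1 kcal/mol in the gas phase. In acetonitrile the conductor-like model raises the barrier by 0.1 kcal/mol and SMD raises it by 0.5 kcal/mol: both count as about the same as in the gas phase. In toluene the conductor-like model raises the barrier by 0.1 kcal/mol and SMD raises it by 0.5 kcal/mol: both count as about the same as in the gas phase. Acetonitrile and toluene leave the barrier about where the other does, 0.0 kcal/mol apart, both in the conductor-like model. The charges are IAO charges. The labelled atoms are C4, C8, C6 and O1, the atoms of the lactone ring as drawn; at them C8-C4 and O1-C6 break, and C8-C6 and C4-O1 each rise to a double bond. Signs aside, the labelled atoms bear 0.17 e more charge at the transition state than at the reactant end of the path. In every 100 steps computed alike whose labelled atoms bear over 0.10 e more charge, signs aside, at the transition state, acetonitrile in the conductor-like model lowers the barrier in 64, raises it in 16 and leaves it about the same in 20: this step belongs to the 20 with about the same barrier; in SMD acetonitrile leaves this step's barrier about the same.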